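In `O=[C:1]1[C@H:9]2[C@H](c3c(F)c(F)c(F)c(F)c3F)C[C@H:8]([CH:4]=[CH:7]2)[O:6]1>>O=[C:1]=[O:6].Fc1c(F)c(F)c([C@@H]2C[CH:8]=[CH:4][CH:7]=[CH:9]2)c(F)c1F`, the bonds that have to break are C9-C1 and C8-O6. No two atoms that stand apart in the reactant end up bonded to each other.

The step drawn here, read from left to right, is a retro-Diels-Alder loss of carbon dioxide from the bicyclic adduct of a 2-pyrone and an alkene.

What is the reactant? `O=[C:1]1[O:6][C@H:8]2[CH:4]=[CH:7][C@@H:9]1[C@H](c1c(F)c(F)c(F)c(F)c1F)C2` is a bridged bicycle with C9 and C8 as its bridgeheads, and three bridges of two atoms each run between them. One bridge is the lactone unit, with the carbonyl carbon C1 on C9, the ring oxygen O6 on C8, and C1 bonded to O6. Another is the alkene, with C7 on C9 and C4 on C8. The remaining bridge is saturated: a carbon bearing a pentafluorophenyl group stands on C9, and a methylene stands on C8.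

What else stands at the reacting atoms? C9 and C8 each carry one hydrogen. C1 carries the carbonyl oxygen as well as O6.

What becomes of the bonds next to the two that break? O6-C1 rises to a double bond. C9-C7 rises to a double bond, C4-C8 rises to a double bond, and C7-C4 drops to a single bond.

What are the products? C1 and its two oxygens leave as carbon dioxide, `O=C=O`. The two bridgeheads and the other two bridges make up the single six-membered ring of the cyclohexadiene `Fc1c(F)c(F)c([C@H]2C=CC=CC2)c(F)c1F`, whose two saturated ring members are the methylene and the carbon bearing the pentafluorophenyl group.

Every structure stays as optimised in the gas phase; a solvent model changes the energy alone; all barriers rest on electronic energies from B3LYP-D3(BJ)/def2-SVP; the zero of every barrier is the reactant at its lowest located minimum. In a conductor-like polarizable continuum model of acetonitrile this step's barrier is 29.0 kcal/mol; in the SMD (solvation model based on density) continuum model of acetonitrile it is 29.4 kcal/mol; that makes a shift of +0.4 kcal/mol. Across the 400 steps counted in this class, a median shift of +0.3 kcal/mol is found, and a span of +0.1 kcal/mol to +0.4 kcal/mol for eight of ten; this step, itself counted, lies at the upper edge of that span. For a further step that belongs to this class, the barrier in the conductor-like model of acetonitrile plus 0.3 kcal/mol serves as the estimate of the one in the SMD model of acetonitrile, in most cases within 0.2 kcal/mol, the span's greatest distance from the median; the margin speaks of the shift alone and leaves open whether either model is right; more than half of the median shift is margin here (0.2 kcal/mol of 0.3 kcal/mol): the direction carries to a further step, the size much less so. Worked through for this step, 29.0 kcal/mol plus 0.3 kcal/mol equals 29.3 kcal/mol, while the SMD model of acetonitrile gives 29.4 kcal/mol; the two lie 0.1 kcal/mol apart, inside the margin; with nothing added the gap would be 0.4 kcal/mol.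

How often such an estimate holds was counted on some computed cases of the class; for further cases it may hold less often.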